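In `CC[c:4]1o[cH:1][cH:5][cH:7]1.c1coc(C[CH:2]=[O:8])c1>>CC[C@:4]12O[C@H:1]([CH:5]=[CH:7]1)[C@@H:2](Cc1ccco1)[O:8]2`, the left-hand molecule is a furan with an ethyl group on C4, the ring carbon next to the ring oxygen. C1, the ring carbon on the other side of that oxygen, bears a hydrogen, and C5 and C7 lie between C1 and C4, each with its hydrogen. The partner is an aldehyde: C2 is the carbonyl carbon, O8 is its oxygen, and C2 bears a hydrogen and a methylene group linked to another furan ring. That ring carries no label.

Which atoms end up joined? C1 meets C2, and C4 meets O8. The step drawn here, read from left to right, is a hetero-Diels-Alder reaction of a diene with a heterodienophile. Two bonds form, C1-C2 and C4-O8. C2-O8 drops to a single bond. C1-C5 drops to a single bond, C7-C4 drops to a single bond too, and C5-C7 rises to a double bond. In the product C4 holds the ethyl group, the old ring oxygen, O8 and C7, while C1 holds its hydrogen, that ring oxygen, C5 and C2.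

What structure stands between the two sides? The saddle point has the reacting atoms C1, C5, C7, C4, O8 and C2 in a ring of six atoms, and its shape is exo. That saddle point and the minima on both sides were optimised at B3LYP-D3(BJ)/def2-SVP in gas phase, and every other level is a single point on those structures.

How high is the barrier on those structures, and what does the step cost or release between its two sides? The level is B3LYP-D3(BJ)/def2-SVP in the gas phase, the energies are given in electronic energy and a barrier is counted from the separated molecules, unless something else is named. On that footing the calculation gives an 18.1 kcal/mol barrier at B3LYP-D3(BJ)/def2-SVP in the gas phase, in electronic energy, above the separated molecules. For the step as drawn there is a reaction energy of 1.3 kcal/mol at B3LYP-D3(BJ)/def2-SVP in the gas phase, in electronic energy, between the separate, relaxed molecules of the two sides.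

What remains once the dispersion term is taken out of that level? The calculation comes to a 27.9 kcal/mol barrier at B3LYP/def2-SVP//B3LYP-D3(BJ)/def2-SVP in the gas phase, in electronic energy, above the separated molecules. Beside that barrier stands a reaction energy of 8.8 kcal/mol at B3LYP/def2-SVP//B3LYP-D3(BJ)/def2-SVP in the gas phase, in electronic energy, between the separate, relaxed molecules of the two sides. At B3LYP-D3(BJ)/def2-SVP, in electronic energy, the D3(BJ) dispersion term lowers the barrier, counted from the separated molecules, by 9.8 kcal/mol.

How far does the number differ when functional and basis set both differ from those of the geometry's own level? One single point on the same structures gives a 19.8 kcal/mol barrier at M06-2X/6-311+G(d,p)//B3LYP-D3(BJ)/def2-SVP in the gas phase, in electronic energy, above the separated molecules. The same single point carries a reaction energy of -3.0 kcal/mol at M06-2X/6-311+G(d,p)//B3LYP-D3(BJ)/def2-SVP in the gas phase, in electronic energy, between the separate, relaxed molecules of the two sides. From B3LYP-D3(BJ)/def2-SVP to M06-2X/6-311+G(d,p)//B3LYP-D3(BJ)/def2-SVP the barrier, counted from the separated molecules, rises by 1.7 kcal/mol; both barriers are in electronic energy in the gas phase.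

And what of the one level still open? Here the calculation arrives at a 19.7 kcal/mol barrier at ωB97M-V/def2-TZVP//B3LYP-D3(BJ)/def2-SVP in the gas phase, in electronic energy, above the separated molecules. The step as drawn then has a reaction energy of -3.7 kcal/mol at ωB97M-V/def2-TZVP//B3LYP-D3(BJ)/def2-SVP in the gas phase, in electronic energy, between the separate, relaxed molecules of the two sides. From B3LYP-D3(BJ)/def2-SVP to ωB97M-V/def2-TZVP//B3LYP-D3(BJ)/def2-SVP the barrier, counted from the separated molecules, rises by 1.6 kcal/mol; both barriers are in electronic energy in the gas phase.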